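`Cl[c:2]1o[cH:5][cH:4][cH:3]1.O=C[CH:8]=[CH2:6]`

The bonds change in a ring of six atoms at the saddle point: C2, C3, C4 and C5 of the chlorofuran `Cl[c:2]1o[cH:5][cH:4][cH:3]1` and C8 and C6 of the enal `O=C[CH:8]=[CH2:6]`. C2 bears the chlorine, and C8 bears the aldehyde group, while C6 is the methylene end. Two bonds form: C2-C6 forms, and C5-C8 forms. Within the ring of the furan, C2-C3 drops to a single bond and C4-C5 drops to a single bond, while C3-C4 rises to a double bond. In the enal, C6-C8 drops to a single bond. The product `O=C[C@H:8]1[C@H:5]2O[C@:2](Cl)([CH:3]=[CH:4]2)[CH2:6]1` is an oxygen-bridged bicycle in which the chlorine stands on the bridgehead C2 and the aldehyde group on C8, next to the other bridgehead C5. The saddle point located for this step is the exo one, with the enal s-cis.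

How high is the barrier of this step, and how does the number depend on the level at which it is evaluated? All structures stem from a single set of optimisations, and each further level is a single point on them. As a convention for what comes next, the level is B3LYP-D3(BJ)/def2-SVP in the gas phase and the energies are given in electronic energy, unless something else is named; a barrier is counted from the separated molecules.

As for the height of the saddle point, keeping the structures of the saddle point and of the minima on both sides as B3LYP-D3(BJ)/def2-SVP gave them, the barrier in electronic energy above the separated molecules in the gas phase is 15.0 kcal/mol at B3LYP-D3(BJ)/def2-SVP, 14.5 kcal/mol at B3LYP-D3(BJ)/6-31G(d), 18.9 kcal/mol at B3LYP-D3(BJ)/def2-TZVP, 11.6 kcal/mol at PBE0-D3(BJ)/def2-SVP and 17.9 kcal/mol at ωB97X-D/def2-SVP.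

What does the product side give? The optimisation level yields a -10.6 kcal/mol reaction energy in electronic energy between the separate, relaxed molecules of the two sides at B3LYP-D3(BJ)/def2-SVP in the gas phase. With the second basis set comes a -13.2 kcal/mol reaction energy in electronic energy between the separate, relaxed molecules of the two sides at B3LYP-D3(BJ)/6-31G(d)//B3LYP-D3(BJ)/def2-SVP in the gas phase. The third basis set leads to a -6.2 kcal/mol reaction energy in electronic energy between the separate, relaxed molecules of the two sides at B3LYP-D3(BJ)/def2-TZVP//B3LYP-D3(BJ)/def2-SVP in the gas phase. Next stands a -19.6 kcal/mol reaction energy in electronic energy between the separate, relaxed molecules of the two sides at PBE0-D3(BJ)/def2-SVP//B3LYP-D3(BJ)/def2-SVP in the gas phase. The remaining single point has a -16.5 kcal/mol reaction energy in electronic energy between the separate, relaxed molecules of the two sides at ωB97X-D/def2-SVP//B3LYP-D3(BJ)/def2-SVP in the gas phase.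

The shifts of the barrier against the level of the geometries come in the same order. Going from B3LYP-D3(BJ)/def2-SVP to B3LYP-D3(BJ)/6-31G(d)//B3LYP-D3(BJ)/def2-SVP, in electronic energy in the gas phase, moves the barrier, counted from the separated molecules, by 0.6 kcal/mol, which counts as about the same. Going from B3LYP-D3(BJ)/def2-SVP to B3LYP-D3(BJ)/def2-TZVP//B3LYP-D3(BJ)/def2-SVP, in electronic energy in the gas phase, raises the barrier, counted from the separated molecules, by 3.9 kcal/mol. Going from B3LYP-D3(BJ)/def2-SVP to PBE0-D3(BJ)/def2-SVP//B3LYP-D3(BJ)/def2-SVP, in electronic energy in the gas phase, lowers the barrier, counted from the separated molecules, by 3.4 kcal/mol. Going from B3LYP-D3(BJ)/def2-SVP to ωB97X-D/def2-SVP//B3LYP-D3(BJ)/def2-SVP, in electronic energy in the gas phase, raises the barrier, counted from the separated molecules, by 2.9 kcal/mol. Outside that comparison, for steps of this kind the more reliable ωB97M-V/def2-TZVP puts the reaction energy about 10 kcal/mol lower than B3LYP-D3(BJ)/def2-TZVP does, which would make it about -16 kcal/mol for this step. ωB97M-V/def2-TZVP also gives this step a barrier of 19.3 kcal/mol.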